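`C1CC1[CH2:8][OH:1].C[C:4](C(F)(F)F)=[O:5]>>C1CC1[CH:8]=[O:1].C[C@H:4](C(F)(F)F)[OH:5]`

`COC(OC)[CH2:8][OH:1].C[C:4](C(F)(F)F)=[O:5]>>COC(OC)[CH:8]=[O:1].C[C@H:4](C(F)(F)F)[OH:5]`

The two reactions shown share their class: either one, taken from left to right as drawn, is an uncatalysed transfer of two hydrogens from an alcohol to a carbonyl group.

A single group differs between the two reactions: the cyclopropyl member has a cyclopropyl ring on C8, and the dimethoxymethyl member has a dimethoxymethyl group there, a carbon bearing two methoxy groups and one hydrogen. On the left-hand side, each member pairs a primary alcohol, in which C8 holds O1 and H8 and O1 holds H1, with one shared ketone, whose carbonyl carbon C4 carries a methyl and a trifluoromethyl group and is double-bonded to O5. On the right-hand side stand an aldehyde, with C8 as its carbonyl carbon and O1 as its oxygen, and one shared secondary alcohol, with the former H8 on C4 and the former H1 on O5. The right-hand side has the bonds H8-C4 and H1-O5, which the left-hand side lacks; H8-C8 and O1-H1 are gone. C8-O1 rises to a double bond, and C4-O5 drops to a single bond. The changed group stands on C8 on each side, an atom whose bonds change; the ketone and the secondary alcohol do not carry it.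

At neither level is a structure relaxed again: reactants and products stand as optimised at B3LYP-D3(BJ)/def2-SVP; what is compared throughout is the electronic reaction energy in the gas phase; which member has the lower, that is the more negative, reaction energy is said only for differences above 1.0 kcal/mol; for both members the reaction energy is taken between the separate, relaxed molecules of the two sides, right-hand side less left-hand side. The reaction energies at B3LYP/def2-SVP are -8.2 kcal/mol (the cyclopropyl member) and 0.5 kcal/mol (the dimethoxymethyl member), so that the cyclopropyl member lies 8.7 kcal/mol lower. For the reaction energy at B3LYP-D3(BJ)/def2-SVP the calculation returns -8.5 kcal/mol for the cyclopropyl member and 0.8 kcal/mol for the dimethoxymethyl member, so that the cyclopropyl member lies 9.3 kcal/mol lower. Subtracting the cyclopropyl member's reaction energy from the dimethoxymethyl member's gives the energy of a formal exchange: the dimethoxymethyl member's reaction forwards, the cyclopropyl member's backwards. As the level changes, the cyclopropyl member's reaction energy shifts by -0.3 kcal/mol, the dimethoxymethyl member's by +0.3 kcal/mol; with its sign, the difference is +8.7 kcal/mol before and +9.3 kcal/mol after the change, 0.6 kcal/mol apart. In this class, where 249 pairs of 225 reactions are counted, by size, reaction energies shift by 0.6 kcal/mol in the median and differences change by 0.2 kcal/mol; eight in ten differences change by no more than 0.4 kcal/mol; ranking is possible at B3LYP/def2-SVP for 162 pairs: at B3LYP-D3(BJ)/def2-SVP the ranking comes out the same in 152, opposite in none, too close to call in 10; this pair was itself counted. If a further pair from the class is to be judged, the difference at B3LYP/def2-SVP serves as the estimate at B3LYP-D3(BJ)/def2-SVP, to within 0.4 kcal/mol eight times out of ten; the ranking is kept in 152 of 162 ranked pairs; one reaction energy alone shifts by 0.6 kcal/mol in the median, at least double the 0.2 kcal/mol of a difference; whether either level is right in itself, these counts do not say. This pair: a change of 0.6 kcal/mol in the difference, outside the 0.4 kcal/mol that covers eight pairs in ten; and the cyclopropyl member keeps the lower reaction energy from B3LYP/def2-SVP to B3LYP-D3(BJ)/def2-SVP.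

How often such an estimate holds was counted on some computed cases of the class; for further cases it may hold less often.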